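The question asks which bonds are made and broken in `C[C:7](=[O:4])[CH:2]=[C:3]=[O:5].Brc1ccc([C:10]#[CH:1])cc1>>C[c:7]1[o:4][c:10](-c2ccc(Br)cc2)[cH:1][c:3](=[O:5])[cH:2]1`, and what its computed barrier says for a further step of its class. As drawn, from left to right, this step is a [4+2] cycloaddition of an alpha-oxoketene with an alkyne to a 4H-pyran-4-one. Two bonds have to be made, O4-C10 and C3-C1, and each joins one molecule to the other; no pair of atoms bonded in the reactants comes apart. One molecule is the alpha-oxoketene: an acetyl group, with its methyl on the carbonyl carbon C7 and its oxygen O4, is joined through C7 to the ketene carbon C2, which bears one hydrogen, and C2 is double-bonded to C3, which is double-bonded in turn to O5. The other molecule is a terminal alkyne: C1 bears one hydrogen, and C10 bears a phenyl ring with a bromine para to the alkyne. The six atoms O4, C7, C2, C3, C1 and C10 make up the ring of the product, with O4 as its one ring oxygen and O5 as a carbonyl oxygen outside the ring on C3. Within that ring, C7-C2 rises to a double bond, O4-C7 drops to a single bond, C2-C3 drops to a single bond, and the triple bond C10-C1 becomes a double bond. No structure was relaxed in a solvent model: each such model acts on the gas-phase geometries as they are; every barrier is taken from the separated molecules; barriers are told in electronic energy, at B3LYP-D3(BJ)/def2-SVP. For this step a barrier of 10.8 kcal/mol in the gas phase stands beside one of 11.7 kcal/mol in a conductor-like polarizable continuum model of acetonitrile: a change of +0.9 kcal/mol. Looking at all 277 counted steps of this class, a median shift of +2.6 kcal/mol is found, and a span of +1.4 kcal/mol to +3.3 kcal/mol for eight of ten; this step is one of the counted; it lies below that span. When a further step of the class is taken up, the class's rule gives that step's barrier in the conductor-like model of acetonitrile as the one in the gas phase plus 2.6 kcal/mol, in most cases within 1.2 kcal/mol, the span's greatest distance from the median; the margin is as wide as the shift scatters in the class and says nothing of a model's accuracy. Taking this step as the case, 10.8 kcal/mol plus 2.6 kcal/mol is 13.4 kcal/mol; the barrier computed in the conductor-like model of acetonitrile is 11.7 kcal/mol, a distance of 1.7 kcal/mol, outside the margin; the barrier in the gas phase, left as it is, lies 0.9 kcal/mol from the value computed in the conductor-like model of acetonitrile: nearer than the rule's estimate.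

How often such an estimate holds was counted on some computed cases of the class; for further cases it may hold less often.

With the geometries unchanged, a better level, ωB97M-V/def2-TZVP, gives this step a gas-phase barrier of 19.9 kcal/mol.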